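`C/[N:1]=[C:4](\C)C[O:8][C:7]#N`

Two bonds have to be made, N1-C7 and C4-O8, and one has to be given up, O8-C7. The reaction is `C/[N:1]=[C:4](\C)C[O:8][C:7]#N>>C[N:1]([C:7]#N)[C@:4]1(C)C[O:8]1`. In the reactant `C/[N:1]=[C:4](\C)C[O:8][C:7]#N` the imine nitrogen N1 carries a methyl group and is doubly bonded to C4. C4 bears a second methyl group and a methylene group, and that methylene group is attached to O8. O8 in turn holds the cyano carbon C7. In the product `C[N:1]([C:7]#N)[C@:4]1(C)C[O:8]1` the cyano group stands on N1, and O8 is bonded to C4, so that C4, the methylene carbon and O8 make up a three-membered ring. As drawn, C4-N1 drops to a single bond. The cyano group therefore moves from oxygen to nitrogen while the oxygen it leaves is taken up by the imine carbon. The reacting atoms N1, C4, O8 and C7 form a ring of four atoms at the transition state.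

Several things are open. Do the three bond changes come at one point of the path, or one after the other? Where on the path does the transition state lie? How high is the barrier?

Two conventions are needed for what comes next. Throughout, by bond order is meant the Wiberg bond order in the IAO basis, by charge the IAO charge. As for energies, energies are given in electronic energy at B3LYP-D3(BJ)/def2-SVP in the gas phase, unless something else is named, and a barrier is counted from the minimum at the reactant end of the path.

The place to begin is the reactant end of the path, and the thing to look at there is the position of the cyano carbon C7 between its old partner O8 and its new partner N1, along with the distance from O8 to C4. In the computed path, 1% into the stretch of the path in which the bonds change, the electronic energy at B3LYP-D3(BJ)/def2-SVP in the gas phase stands at 8.5 kcal/mol above the minimum at the reactant end of the path; N1-C7 is 2.19 Å long (bond order 0.14), C4-O8 is 2.43 Å long (0.02), O8-C7 is 1.31 Å long (1.11).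

The next thing to look at is the top of the path, with the same three distances and bond orders: what N1 holds of C7, what O8 still holds of C7, and what has appeared between C4 and O8. On its location the calculation finds that the transition state comes at 68% of the stretch of the path in which the bonds change. There, 68% into the stretch of the path in which the bonds change, the electronic energy at B3LYP-D3(BJ)/def2-SVP in the gas phase stands at 46.2 kcal/mol above the minimum at the reactant end of the path; N1-C7 is 1.39 Å long (bond order 1.03), C4-O8 is 2.14 Å long (0.25), O8-C7 is 2.21 Å long (0.18).

This leads to the question of sequence for the ring closure at C4. With respect to the transfer of the cyano group to nitrogen, along the path N1-C7 changes before C4-O8. With respect to the release of the cyano group from oxygen, along the path C4-O8 lags behind O8-C7. As for the shape of the profile, the path runs in one stage.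

There remains the height of the barrier. The optimised saddle point corresponds to a 46.2 kcal/mol barrier in electronic energy above the minimum at the reactant end of the path at B3LYP-D3(BJ)/def2-SVP in the gas phase. A single-point energy on the same geometries yields a 48.2 kcal/mol barrier in electronic energy above the minimum at the reactant end of the path at ωB97M-V/def2-TZVP//B3LYP-D3(BJ)/def2-SVP in the gas phase.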